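Which bonds change in the step `C=[C:8]=[O:5].CO[CH:2]=[C:3]=O>>C=[C:8]1[O:5][C:3](=O)[C@@H:2]1OC`, and what sits at the reacting atoms?

The step drawn here, read from left to right, is a [2+2] cycloaddition of two ketenes to a 4-alkylidene beta-lactone (the diketene type).

In methoxyketene, C2 carries the methoxy group and one hydrogen and is double-bonded to C3, the ketene's carbonyl carbon. In the unsubstituted ketene, C8 carries a terminal methylene group and is double-bonded to O5. The product is one molecule built on a four-membered ring of three carbons and one oxygen. C2-C8 forms, linking the methoxy-bearing carbon to the methylene-bearing carbon. C3-O5 forms, and O5 becomes the ring oxygen of the lactone. C2-C3 drops to a single bond, and C8-O5 drops to a single bond. C2 is drawn with a defined configuration in the product, and the methylene group on C8 is exocyclic.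

Reaction energies are differences between the separate, relaxed molecules of the two sides; electronic energies in the gas phase are used throughout; the geometries come from B3LYP-D3(BJ)/def2-SVP and stay the same at both levels. From M06-2X/def2-TZVP to ωB97M-V/def2-TZVP this step's reaction energy goes from -34.7 kcal/mol to -36.0 kcal/mol: the reaction energy shifts by -1.3 kcal/mol. Within the class, over 134 counted steps, the same change of level shifts the reaction energy by -1.9 kcal/mol in the median, by -2.5 kcal/mol to -1.3 kcal/mol in eight of ten; this step is not among those counted; it lies at the upper end of that span. For a further step in this class, take 1.9 kcal/mol off the value at M06-2X/def2-TZVP, and the result estimates its reaction energy at ωB97M-V/def2-TZVP, give or take 0.6 kcal/mol, that span's farthest reach from its median; the margin tells how well the one level can stand in for the other in this class, not how accurate either is. This step by the rule: -34.7 kcal/mol less 1.9 kcal/mol comes to -36.6 kcal/mol; at ωB97M-V/def2-TZVP the calculation gives -36.0 kcal/mol; the difference, 0.6 kcal/mol, is inside the margin.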